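The forecaster could see the two drawn structures, the list of bonds that change, and the method and medium that would be applied; it saw no energy, no length and no bond order. The reactant `C[C:8]1=[CH:2]C[N:5]([C:7](N)=O)[NH:6]1` is a five-membered ring in which N5 carries a carbamoyl group through C7, N6 carries a hydrogen, and C8 bears a methyl group and is drawn with a double bond to C2. In the product `C[C:8]1=[NH+:6][N-:5]C[C@H:2]1[C:7](N)=O` the carbamoyl group stands on C2. N5-C7 breaks and C7-C2 forms. As drawn, C8-C2 drops to a single bond and N6-C8 rises to a double bond, and the product carries a formal positive charge on N6 and a formal negative charge on N5. The reacting atoms close a ring of four atoms at the transition state.

The forecaster reasoned that C2 would capture the carbonyl carbon as the carbamoyl group leaves N5. It expected the charge-separated product to be much less stable than the neutral reactant. The forecaster inferred that the transition state should therefore lie close to the product. It expected the forming bond to be already fairly short there, and it expected the breaking bond to be stretched beyond the forming one. On the energy, the forecaster argued that the four-atom arrangement would be costly for the carbonyl carbon, which would have to bind to N5 and C2 at once. The forecaster thought that the conjugation of the amide would be given up as the old bond lengthens. It expected some relief from the carbonyl oxygen, which could take up electron density during the transfer. The methyl group on C8 was thought to help the positive charge developing next to it. The forecaster concluded that the cost would outweigh these helps.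

The geometry comes before the energy. At the start the calculation gives N5-C7 measuring 1.38 Å at the reactant end of the path. The saddle point shows C7-C2 at 2.15 Å and N5-C7 at 2.22 Å at the transition state. The migration ends with C7-C2 measuring 1.54 Å at the product end of the path. For the electronic side, by bond order is meant the Wiberg bond order in the IAO basis, by charge the IAO charge, at B3LYP-D3(BJ)/def2-SVP. The calculation gives C7-C2 with a bond order of 0.39 at the transition state and N5-C7 with a bond order of 0.33. In terms of progress, C7-C2 has made 42% of its change in bond order, and N5-C7 has made 72% of its change in bond order. For the pair, on average the two forming and breaking bonds stand at 57% of their change in bond order. The charge on the nitrogen that gives up the group goes from -0.14 e on N5 at the reactant end of the path to -0.32 e on N5 at the transition state. As for the course of the migration, the path runs in one stage.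

The question of height remains. For the energies, what follows is electronic energy at ωB97M-V/def2-TZVP on geometries from B3LYP-D3(BJ)/def2-SVP in the gas phase wherever nothing else is named, with each barrier counted from the minimum at the reactant end of the path. The calculation gives a 56.8 kcal/mol barrier in electronic energy above the minimum at the reactant end of the path at ωB97M-V/def2-TZVP//B3LYP-D3(BJ)/def2-SVP in the gas phase. Between the two ends it gives a reaction energy of 23.0 kcal/mol in electronic energy between the minima at the two ends of the path at ωB97M-V/def2-TZVP//B3LYP-D3(BJ)/def2-SVP in the gas phase.

On the barrier: the blind forecast of 42.0 kcal/mol for the barrier in electronic energy above the minimum at the reactant end of the path at ωB97M-V/def2-TZVP//B3LYP-D3(BJ)/def2-SVP in the gas phase came out 14.8 kcal/mol too low. On the position of the saddle point: the blind forecast that the transition state would be late does not hold: the transition state is central. On the forming bond: the blind forecast of 1.95 Å for C7-C2 at the transition state came out 0.20 Å too short. On the breaking bond: the forecast of 2.05 Å for N5-C7 came out 0.17 Å too short.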